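I start with what the forecaster had. It saw the structures, the bonds that change, the level and the medium. It saw no number of the calculation: no energy, no length, no bond order. The step as drawn is this: `C[C:2]1=[C:9](c2ccccc2F)[CH2:6][N:3]=[N:1][CH2:4]1>>C[C:2]([C:9](c1ccccc1F)=[CH2:6])=[CH2:4].[N:3]#[N:1]`. As drawn, from left to right, this step is a retro-Diels-Alder loss of dinitrogen from a 3,6-dihydropyridazine to a diene.

I read the reactant. It is a six-membered ring. Going round it, I meet C2, C9, C6, N3, N1 and C4. C2 carries a methyl group. C9 carries the fluorinated aryl ring. C2 and C9 share the carbon-carbon double bond of the ring, and N1 and N3 share the nitrogen-nitrogen double bond. Two bonds break: C6-N3 and C4-N1. The N1-N3 unit rises to a triple bond and leaves as dinitrogen. C9-C2 drops to a single bond. C6-C9 rises to a double bond, and so does C2-C4. That leaves a diene carrying both groups.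

Now the forecaster's reasoning, as I follow it. The forecaster reasoned that forming dinitrogen should release a great deal of energy. It expected the diene to gain from conjugation as well. It concluded that the transition state should be early. Both carbon-nitrogen bonds should be stretched only in part at that point. The forecaster judged the surroundings of the two bonds to be nearly equivalent. It expected the two lengths to land close together. The forecaster thought that the stable leaving fragment should ease the climb. It also reasoned that two bonds would have to part at once, and that this should cost real energy. The substituents were thought to offer only mild extra help.

I turn to the calculation. By bond order is meant the Wiberg bond order in the IAO basis, by charge the IAO charge, at B3LYP-D3(BJ)/def2-SVP. I take the lengths one bond at a time. For C6-N3, the path shows a C6-N3 distance of 1.50 Å at the reactant end of the path, then a C6-N3 distance of 1.80 Å at the transition state. The forecast of 2.09 Å for C6-N3 was 0.29 Å too long.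

C4-N1 is my other bond. Its two points are a C4-N1 distance of 1.50 Å at the reactant end of the path and a C4-N1 distance of 1.89 Å at the transition state. The forecast of 2.12 Å for C4-N1 was 0.23 Å too long.

Now the energy. Energies are given in electronic energy at ωB97X-D/def2-TZVP//B3LYP-D3(BJ)/def2-SVP in the gas phase, unless something else is named, and a barrier is counted from the minimum at the reactant end of the path. Over the whole step, there is a reaction energy in electronic energy between the minima at the two ends of the path at ωB97X-D/def2-TZVP//B3LYP-D3(BJ)/def2-SVP in the gas phase that comes to -32.3 kcal/mol. In the calculation, the step has a 15.7 kcal/mol barrier in electronic energy above the minimum at the reactant end of the path at ωB97X-D/def2-TZVP//B3LYP-D3(BJ)/def2-SVP in the gas phase. The blind forecast of 33.0 kcal/mol for the barrier in electronic energy above the minimum at the reactant end of the path at ωB97X-D/def2-TZVP//B3LYP-D3(BJ)/def2-SVP in the gas phase was 17.3 kcal/mol too high.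

One question remains: what does the saddle point look like? I go through the ring bond by bond. The two bonds on their way out carry a bond order of 0.60 for C6-N3 at the transition state and a bond order of 0.55 for C4-N1. The two outer carbon-carbon bonds carry a bond order of 1.25 for C6-C9 and a bond order of 1.30 for C2-C4. The remaining pair of ring bonds has a bond order of 1.47 for C9-C2 and a bond order of 2.36 for N1-N3. I put those changes on a common scale. C6-N3 stands at 37% of its change in bond order, and C4-N1 stands at 43% of its change in bond order. The calculation gives a synchronicity of 0.93 at the transition state. The two breaking bonds have made 40% of their change in bond order on average at the transition state. The blind forecast that the transition state would be early holds: this is an early transition state.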